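The groups on the reacting atoms are what I read off this drawing: `CC(C)/[CH:2]=[S+:6]/[O-:1].C[C:9]#[C:5]c1ccccn1>>CC(C)[C@H:2]1[S:6][O:1][C:9](C)=[C:5]1c1ccccn1`. C2 carries an isopropyl group and one hydrogen, and it is double-bonded to S6. S6 has a formal plus charge and holds O1, which has a formal minus charge. On the alkyne, C9 bears a methyl group and C5 bears a pyridine ring, joined through the carbon next to the ring nitrogen.

The step drawn here, read from left to right, is a 1,3-dipolar cycloaddition of a sulfine (a thiocarbonyl oxide) to an alkyne.

Two bonds form. C2-C5 is a new bond between the carbon with the isopropyl group and the carbon with the pyridine ring. O1-C9 is a new bond between the oxygen and the carbon with the methyl group. C2-S6 drops to a single bond, and C5-C9 drops to a double bond. The product as drawn is a five-membered ring of C2, S6, O1, C9 and C5, with all three groups still on their original carbons. At the saddle point, the reacting atoms form a ring of five atoms.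

That saddle point and the minima on both sides were optimised at B3LYP-D3(BJ)/def2-SVP, and every other level here is a single point on those geometries. What does each swap of level do to the barrier? How high is the barrier at each level? And what is the reaction energy at each?

Unless something else is named, an energy here is an electronic energy at B3LYP-D3(BJ)/def2-SVP in the gas phase, and a barrier is counted from the separated molecules.

I take the other levels one functional after another. In the calculation, going from B3LYP-D3(BJ)/def2-SVP to B3LYP/def2-SVP//B3LYP-D3(BJ)/def2-SVP, in electronic energy in the gas phase, raises the barrier, counted from the separated molecules, by 11.0 kcal/mol. On the next swap, going from B3LYP-D3(BJ)/def2-SVP to PBE0-D3(BJ)/def2-SVP//B3LYP-D3(BJ)/def2-SVP, in electronic energy in the gas phase, moves the barrier, counted from the separated molecules, by 0.3 kcal/mol, which counts as about the same. On the third swap, going from B3LYP-D3(BJ)/def2-SVP to ωB97X-D/def2-SVP//B3LYP-D3(BJ)/def2-SVP, in electronic energy in the gas phase, raises the barrier, counted from the separated molecules, by 5.1 kcal/mol. On the last swap, which changes the basis set as well, going from B3LYP-D3(BJ)/def2-SVP to ωB97M-V/def2-TZVP//B3LYP-D3(BJ)/def2-SVP, in electronic energy in the gas phase, raises the barrier, counted from the separated molecules, by 10.8 kcal/mol.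

Now for the barriers themselves, starting from the level of the geometry. The computed step has a barrier of 7.6 kcal/mol in electronic energy above the separated molecules at B3LYP-D3(BJ)/def2-SVP in the gas phase. In the same order of levels, next comes a barrier of 18.6 kcal/mol in electronic energy above the separated molecules at B3LYP/def2-SVP//B3LYP-D3(BJ)/def2-SVP in the gas phase. Then comes a barrier of 7.3 kcal/mol in electronic energy above the separated molecules at PBE0-D3(BJ)/def2-SVP//B3LYP-D3(BJ)/def2-SVP in the gas phase. After that stands a barrier of 12.7 kcal/mol in electronic energy above the separated molecules at ωB97X-D/def2-SVP//B3LYP-D3(BJ)/def2-SVP in the gas phase. Last stands a barrier of 18.4 kcal/mol in electronic energy above the separated molecules at ωB97M-V/def2-TZVP//B3LYP-D3(BJ)/def2-SVP in the gas phase.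

The other end of the step is the finished ring set against the two starting molecules. Again from the level of the geometry, the calculation has a -69.1 kcal/mol reaction energy in electronic energy between the separate, relaxed molecules of the two sides at B3LYP-D3(BJ)/def2-SVP in the gas phase. Next comes a -57.4 kcal/mol reaction energy in electronic energy between the separate, relaxed molecules of the two sides at B3LYP/def2-SVP//B3LYP-D3(BJ)/def2-SVP in the gas phase. Then comes a -76.5 kcal/mol reaction energy in electronic energy between the separate, relaxed molecules of the two sides at PBE0-D3(BJ)/def2-SVP//B3LYP-D3(BJ)/def2-SVP in the gas phase. After that stands a -73.0 kcal/mol reaction energy in electronic energy between the separate, relaxed molecules of the two sides at ωB97X-D/def2-SVP//B3LYP-D3(BJ)/def2-SVP in the gas phase. Last stands a -55.3 kcal/mol reaction energy in electronic energy between the separate, relaxed molecules of the two sides at ωB97M-V/def2-TZVP//B3LYP-D3(BJ)/def2-SVP in the gas phase.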